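`Cl[c:3]1o[cH:6][cH:7][cH:1]1.C/[CH:8]=[CH:5]/C#N`

Swap the group on C3 of this five-membered ring from chloro to bromo, to methoxy, to methylthio: what happens to the barrier of its cycloaddition with a small nitrile alkene?

Take the chloro member as the one to draw: `Cl[c:3]1o[cH:6][cH:7][cH:1]1.C/[CH:8]=[CH:5]/C#N>>C[C@@H:8]1[C@@:3]2(Cl)O[C@H:6]([CH:7]=[CH:1]2)[C@H:5]1C#N`. The ring `Cl[c:3]1[cH:1][cH:7][cH:6]o1` meets the alkene `C/[CH:8]=[CH:5]/C#N` and the product is `C[C@H:8]1[C@H:5](C#N)[C@H:6]2[CH:7]=[CH:1][C@:3]1(Cl)O2`. All four members make the same changes. C3-C8 forms and C6-C5 forms, and these are the two new bonds. In the same step C3-C1 drops to a single bond, C7-C6 drops to a single bond, C8-C5 drops to a single bond and C1-C7 rises to a double bond. At the transition state the reacting atoms form a ring of six atoms: C3, C8, C5, C6, C7 and C1. Nothing breaks outright as drawn. The ring oxygen stays bonded to C3 and C6, and in the product it bridges a new six-membered carbon ring.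

What differs is one group, and it stands on C3 itself, one of the two ring carbons that take a new bond. The other one, C6, carries a hydrogen in every member. On the alkene, C8 carries the methyl group and C5 the cyano group, and C8 is the carbon that bonds to C3. Sorted by the atom that touches C3, the members make two pairs. The chloro and bromo members, the latter drawn as `Br[c:3]1[cH:1][cH:7][cH:6]o1`, have a halogen atom directly on C3. The methoxy member `CO[c:3]1[cH:1][cH:7][cH:6]o1` and the methylthio member `CS[c:3]1[cH:1][cH:7][cH:6]o1` have an oxygen or a sulfur on C3, with a methyl group beyond it.

Anyone picking one of these four to make starts with the height of the climb. Does the sorting into pairs show up there? The level is ωB97M-V/def2-TZVP//B3LYP-D3(BJ)/def2-SVP in the gas phase and the energies are given in electronic energy, unless something else is named; a barrier is counted from the separated molecules. The four barriers stand, in rising order of the barrier in electronic energy above the separated molecules at ωB97M-V/def2-TZVP//B3LYP-D3(BJ)/def2-SVP in the gas phase: the methoxy member, 20.6 kcal/mol, and the bromo member, 20.7 kcal/mol, and the chloro member, 20.8 kcal/mol, and the methylthio member, 21.0 kcal/mol, about the same. Across the series the calculation has a range of 0.4 kcal/mol between the lowest and the highest value of the barrier in electronic energy above the separated molecules at ωB97M-V/def2-TZVP//B3LYP-D3(BJ)/def2-SVP in the gas phase in the series.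

Now the other end of the reaction. How much energy comes out on reaching the bridged product? Here the four members stand, in rising order of the reaction energy in electronic energy between the separate, relaxed molecules of the two sides at ωB97M-V/def2-TZVP//B3LYP-D3(BJ)/def2-SVP in the gas phase: the methoxy member, -15.8 kcal/mol, and the bromo member, -15.1 kcal/mol, and the chloro member, -15.1 kcal/mol, about the same; the methylthio member, -13.1 kcal/mol.

Next comes the transition state itself, and a practical chemist looks straight at the new bond on the carbon that carries the group. How long is C3-C8 at that point? The optimised structures have a C3-C8 distance of 2.01 Å at the transition state of the chloro member and a C3-C8 distance of 2.01 Å at the transition state of the bromo member. With oxygen or sulfur on C3, the structures have a C3-C8 distance of 2.04 Å at the transition state of the methoxy member and a C3-C8 distance of 2.03 Å at the transition state of the methylthio member.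

A distance is one measure, and bond order is another: by bond order is meant the Wiberg bond order in the IAO basis, at B3LYP-D3(BJ)/def2-SVP. How much of the bond making is done at the top of the climb? Where a halogen atom sits on C3, the two forming bonds have made 45% of their change in bond order on average at the transition state of the chloro member, and the two forming bonds have made 45% of their change in bond order on average at the transition state of the bromo member. Where oxygen or sulfur sits on C3, the two forming bonds have made 46% of their change in bond order on average at the transition state of the methoxy member, and the two forming bonds have made 47% of their change in bond order on average at the transition state of the methylthio member.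

And how evenly do the two new bonds share that change? For the first pair the calculation has a synchronicity of 0.85 at the transition state of the chloro member and a synchronicity of 0.85 at the transition state of the bromo member. For the second pair it has a synchronicity of 0.90 at the transition state of the methoxy member and a synchronicity of 0.89 at the transition state of the methylthio member.

One question remains: where on the path between the two sides does the top of the climb sit? The transition state is central in all four members.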